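The alcohol `[OH:8][CH2:1]C1OCCO1` holds a five-membered ring with two oxygens. Its reacting carbon C1 carries the hydroxyl oxygen O8 and is attached to the ring carbon that stands between those two oxygens. The ketone `C[C:9](=[O:4])CF` has the carbonyl carbon C9, which bears a methyl group and a fluoromethyl group beside the carbonyl oxygen O4.

The step is drawn as `C1COC([CH2:1][OH:8])O1.C[C:9](CF)=[O:4]>>C1COC([CH:1]=[O:8])O1.C[C@H:9](CF)[OH:4]`. The step drawn here, read from left to right, is an uncatalysed transfer of two hydrogens from an alcohol to a carbonyl group. H1-C1 and O8-H8 break, while H1-C9 and H8-O4 form. C1-O8 rises to a double bond and C9-O4 drops to a single bond.

What would the structures lead one to anticipate? The forecaster reasoned that both hydrogens would move in one cyclic arrangement with no metal or acid to help. It reasoned that this would be costly because the hydride must travel between two carbons while the proton moves. The forecaster thought the fluoromethyl group should make C9 more electrophilic, and that the ring oxygens should help a little as the hydride departs, though this second idea is probably mistaken, since those oxygens are not bonded to C1 and withdraw electron density from it inductively. It concluded that these effects would lower the barrier somewhat, and that the cost of the cyclic transfer would dominate.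

The forecaster reasoned that a primary alcohol and a ketone should lie below an aldehyde and a secondary alcohol, since two alkyl groups should stabilise a ketone carbonyl better than one stabilises an aldehyde carbonyl. It expected the fluoromethyl group to pull the balance back toward thermoneutral, and it concluded that the step would end on the uphill side.

How high is the saddle point? The setting, unless another is named: electronic energy, ωB97M-V/def2-TZVP//B3LYP-D3(BJ)/def2-SVP, the gas phase, with a barrier measured from the separated molecules. The calculation finds a barrier of 30.5 kcal/mol above the separated molecules, in electronic energy at ωB97M-V/def2-TZVP//B3LYP-D3(BJ)/def2-SVP in the gas phase. On the height of the climb, the blind forecast of 38.0 kcal/mol for the barrier in electronic energy above the separated molecules at ωB97M-V/def2-TZVP//B3LYP-D3(BJ)/def2-SVP in the gas phase lies 7.5 kcal/mol over the calculated value.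

From where is the climb counted? The two molecules also form a complex at the reactant end of the path, and that minimum is a second starting point. The climb from there is a barrier of 38.1 kcal/mol above the complex of the two partners, in electronic energy at ωB97M-V/def2-TZVP//B3LYP-D3(BJ)/def2-SVP in the gas phase. Counted from the complex of the two partners the barrier in electronic energy at B3LYP-D3(BJ)/def2-SVP in the gas phase is 11.9 kcal/mol higher than counted from the separated molecules. Keep basis-set superposition in mind: with a double-zeta basis, partners that sit close use each other's basis functions, so the complex and the saddle point both come out a few kcal/mol too low relative to the separated molecules.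

What do other levels make of the same structures? On the geometries optimised at B3LYP-D3(BJ)/def2-SVP, the saddle point's and those of the minima on both sides, the barrier in electronic energy above the separated molecules in the gas phase comes to 20.7 kcal/mol at B3LYP-D3(BJ)/def2-SVP, 29.4 kcal/mol at M06-2X/def2-TZVP, 24.7 kcal/mol at ωB97X-D/def2-SVP and 30.5 kcal/mol at ωB97M-V/def2-TZVP. Set against B3LYP-D3(BJ)/def2-SVP, M06-2X/def2-TZVP//B3LYP-D3(BJ)/def2-SVP raises the barrier, counted from the separated molecules, by 8.7 kcal/mol; both barriers are in electronic energy in the gas phase. Set against B3LYP-D3(BJ)/def2-SVP, ωB97X-D/def2-SVP//B3LYP-D3(BJ)/def2-SVP raises the barrier, counted from the separated molecules, by 4.0 kcal/mol; both barriers are in electronic energy in the gas phase.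

What does a continuum medium do to the barrier? Going from the gas phase to a conductor-like polarizable continuum model of toluene at B3LYP-D3(BJ)/def2-SVP, in electronic energy, raises the barrier, counted from the separated molecules, by 2.0 kcal/mol. Going from the gas phase to the SMD (solvation model based on density) continuum model of toluene at B3LYP-D3(BJ)/def2-SVP, in electronic energy, raises the barrier, counted from the separated molecules, by 1.9 kcal/mol. Going from the gas phase to a conductor-like polarizable continuum model of acetonitrile at B3LYP-D3(BJ)/def2-SVP, in electronic energy, raises the barrier, counted from the separated molecules, by 3.6 kcal/mol. Going from the gas phase to the SMD (solvation model based on density) continuum model of acetonitrile at B3LYP-D3(BJ)/def2-SVP, in electronic energy, raises the barrier, counted from the separated molecules, by 2.9 kcal/mol.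

Where does the step lead? The path has a reaction energy that comes to 10.2 kcal/mol between the minima at the two ends of the path, in electronic energy at ωB97M-V/def2-TZVP//B3LYP-D3(BJ)/def2-SVP in the gas phase. It also has a reaction energy that comes to 11.8 kcal/mol between the minima at the two ends of the path, in electronic energy at B3LYP-D3(BJ)/def2-SVP in the gas phase. The step has a reaction energy that comes to 7.2 kcal/mol between the separate, relaxed molecules of the two sides, in electronic energy at ωB97M-V/def2-TZVP//B3LYP-D3(BJ)/def2-SVP in the gas phase. The blind forecast of 2.0 kcal/mol for the reaction energy in electronic energy between the separate, relaxed molecules of the two sides at ωB97M-V/def2-TZVP//B3LYP-D3(BJ)/def2-SVP in the gas phase lies 5.2 kcal/mol under the calculated value.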